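`C/[N:9]=[CH:4]/[CH:5]=[C:1](/c1ccc(Br)cc1)[O:3][C:6](C)=O`

N9-C6 has to be made and O3-C6 has to be broken in `C/[N:9]=[CH:4]/[CH:5]=[C:1](/c1ccc(Br)cc1)[O:3][C:6](C)=O>>C[N:9](/[CH:4]=[CH:5]\[C:1](c1ccc(Br)cc1)=[O:3])[C:6](C)=O`. On the left, C6, the carbonyl carbon of the acetyl group, is bonded to O3, and N9 carries only its methyl group and its double bond to C4. On the right, C6 is bonded to N9, which now holds the methyl group, the acetyl group and C4. As drawn, from left to right, this step is a 1,5-shift of an acyl group from oxygen to nitrogen.

The chain between the two heteroatoms has to reorganise in the same step. C4-C5 rises to a double bond, and C1-O3 rises to a double bond, which leaves a ketone on C1. N9-C4 drops to a single bond, and C5-C1 drops to a single bond. The bromophenyl ring stays on C1 throughout, and C6 keeps its methyl group and its carbonyl oxygen.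

The saddle point and the minima on both sides were optimised at B3LYP-D3(BJ)/def2-SVP in the gas phase. Every other level here is a single point on those structures. As someone who plans reactions, I have two questions. How high is the barrier for moving the acetyl group from O3 to N9? And how far apart do these levels put that barrier for this one saddle point?

The level is B3LYP-D3(BJ)/def2-SVP in the gas phase and the energies are given in electronic energy, unless something else is named; a barrier is counted from the reactant at its lowest located minimum. The optimisation level itself gives a barrier of 7.2 kcal/mol in electronic energy above the reactant at its lowest located minimum at B3LYP-D3(BJ)/def2-SVP in the gas phase. The opening single point on these structures yields a barrier of 10.8 kcal/mol in electronic energy above the reactant at its lowest located minimum at B3LYP/6-31G(d)//B3LYP-D3(BJ)/def2-SVP in the gas phase. With the dispersion term added on that basis set, the calculation arrives at a barrier of 8.9 kcal/mol in electronic energy above the reactant at its lowest located minimum at B3LYP-D3(BJ)/6-31G(d)//B3LYP-D3(BJ)/def2-SVP in the gas phase. The closing single point yields a barrier of 10.3 kcal/mol in electronic energy above the reactant at its lowest located minimum at ωB97M-V/def2-TZVP//B3LYP-D3(BJ)/def2-SVP in the gas phase.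

Now the two ends of the step, product against reactant. The optimisation level has a reaction energy in electronic energy between the separate, relaxed molecules of the two sides at B3LYP-D3(BJ)/def2-SVP in the gas phase that comes to -12.7 kcal/mol. In the same sequence of single points, the opening one has a reaction energy in electronic energy between the separate, relaxed molecules of the two sides at B3LYP/6-31G(d)//B3LYP-D3(BJ)/def2-SVP in the gas phase that comes to -9.1 kcal/mol. The next one has a reaction energy in electronic energy between the separate, relaxed molecules of the two sides at B3LYP-D3(BJ)/6-31G(d)//B3LYP-D3(BJ)/def2-SVP in the gas phase that comes to -10.5 kcal/mol. The closing one has a reaction energy in electronic energy between the separate, relaxed molecules of the two sides at ωB97M-V/def2-TZVP//B3LYP-D3(BJ)/def2-SVP in the gas phase that comes to -9.8 kcal/mol.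

That leaves the second question, taken level by level for the barrier. Set against B3LYP-D3(BJ)/def2-SVP, B3LYP/6-31G(d)//B3LYP-D3(BJ)/def2-SVP raises the barrier, counted from the reactant at its lowest located minimum, by 3.6 kcal/mol, both in electronic energy in the gas phase. Next in the sequence, set against B3LYP-D3(BJ)/def2-SVP, B3LYP-D3(BJ)/6-31G(d)//B3LYP-D3(BJ)/def2-SVP raises the barrier, counted from the reactant at its lowest located minimum, by 1.7 kcal/mol, both in electronic energy in the gas phase. And for the closing single point, set against B3LYP-D3(BJ)/def2-SVP, ωB97M-V/def2-TZVP//B3LYP-D3(BJ)/def2-SVP raises the barrier, counted from the reactant at its lowest located minimum, by 3.1 kcal/mol, both in electronic energy in the gas phase.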